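Which bonds have to be made and broken, label by label, in `[CH2:3]=[O+:1][O-:6].C1CC([CH:7]=[CH2:5])C1>>C1CC([C@@H:7]2[O:6][O:1][CH2:3][CH2:5]2)C1`? The step drawn here, read from left to right, is a 1,3-dipolar cycloaddition of a carbonyl oxide to an alkene. You make two bonds: C3-C5 forms and O6-C7 forms. And what do you break? No bond is lost outright: C3-O1 drops to a single bond, and C5-C7 drops to a single bond. Now, what are the molecules? On the left, `[CH2:3]=[O+:1][O-:6]` is the carbonyl oxide, with C3 as a methylene end doubly bonded to O1; it bears a formal plus charge on O1 and a formal minus charge on O6. Its partner `[CH2:5]=[CH:7]C1CCC1` is the alkene, with C5 as its methylene end and the cyclobutyl group on C7. And on the right? You find one neutral molecule, `C1CC([C@H:7]2[CH2:5][CH2:3][O:1][O:6]2)C1`, with no formal charges. It is built on a five-membered ring that holds two neighbouring oxygen atoms. What sits at the reacting atoms? C3 and C5 each carry two hydrogens, and C7 carries one hydrogen beside its cyclobutyl group. The product is drawn with a defined configuration at C7. The class is one in which two molecules become one; for both reaction energies the reactant side's energy is taken off the product side's: a difference between the separate, relaxed molecules of the two sides; everything here is at B3LYP-D3(BJ)/def2-SVP in the gas phase, the geometries and harmonic frequencies too. The electronic reaction energy of this step, -70.1 kcal/mol, becomes -64.6 kcal/mol with zero-point energy: the correction amounts to +5.5 kcal/mol. Joining two molecules into one turns part of their free motion into vibrations; each vibration holds zero-point energy even at absolute zero, and the product side carries more of that energy. Over all 22,029 computed steps in which two molecules become one, whatever their class, none larger than 28 non-hydrogen atoms, the median of the corrections is +4.5 kcal/mol and four in five fall between +3.4 kcal/mol and +5.6 kcal/mol; for a similar step of a class not counted here: add 4.5 kcal/mol to its electronic reaction energy; margin 1.1 kcal/mol. That count is mostly of cycloadditions, though, and a whole class of any kind can lie outside its margin. Counting this class alone, 241 steps give a median correction of +5.1 kcal/mol, four in five between +4.5 kcal/mol and +5.5 kcal/mol; the step told here stands at the upper end of that range. The finer rule puts the reaction energy with zero-point energy of a further step of the class at its electronic reaction energy plus 5.1 kcal/mol, margin 0.6 kcal/mol, that range's farthest reach from its median; neither margin says how accurate a reaction energy is at this level: each measures the spread of the correction. Here the rule by the count of molecules yields -65.6 kcal/mol and the calculation -64.6 kcal/mol: a gap of 1.0 kcal/mol, inside that rule's margin of 1.1 kcal/mol. The class's rule on this step: -70.1 kcal/mol plus 5.1 kcal/mol gives -65.0 kcal/mol, 0.4 kcal/mol from the computed -64.6 kcal/mol, inside the class's margin of 0.6 kcal/mol; the nearer estimate is the class's.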